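`FC(F)(F)[C:1]1=[C:4](C(F)(F)F)[C@@H:2]2O[C@H:7]1[CH:6]=[CH:5]2`

Two trifluoromethyl groups are what I notice on the drawing, one on C1 and one on C4, and those two carbons share a double bond in the reactant: `FC(F)(F)[C:1]1=[C:4](C(F)(F)F)[C@@H:2]2O[C@H:7]1[CH:6]=[CH:5]2>>FC(F)(F)[C:1]#[C:4]C(F)(F)F.o1[cH:2][cH:5][cH:6][cH:7]1`. As drawn, from left to right, this step is a retro-Diels-Alder loss of an alkyne from a 7-oxanorbornadiene to a furan.

Notes to self on the reactant, `FC(F)(F)[C:1]1=[C:4](C(F)(F)F)[C@H:2]2[CH:5]=[CH:6][C@@H:7]1O2`. The carbon skeleton is a ring of six, running C1, C4, C2, C5, C6, C7 and closing from C7 back to C1. That ring holds two double bonds, C1-C4 and C5-C6, and C2 and C7 stand between them. An oxygen bridges C2 and C7. Each of those two carbons carries one hydrogen as well, which gives C2 the neighbours oxygen, C4, C5 and hydrogen, and C7 the neighbours oxygen, C1, C6 and hydrogen. C1 and C4 carry no hydrogen: each has its two ring bonds, counting the double bond as one link, plus its trifluoromethyl group. C5 and C6 carry one hydrogen each and nothing else. Swap C1 with C4, C2 with C7 and C5 with C6, and the connectivity maps onto itself, so C2-C4 and C7-C1 are equivalent as drawn.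

Now the bonds. Two bonds break, C2-C4 and C7-C1, and no bond forms between atoms that were apart. Each breaking bond joins an oxygen-bearing carbon to a carbon with a trifluoromethyl group on it. Cutting both splits the one molecule into two. C1 and C4 leave with their groups as `FC(F)(F)[C:1]#[C:4]C(F)(F)F`, where a trifluoromethyl group stands at each end of the triple bond. C1-C4 is drawn double in the reactant and triple in this alkyne. The remaining atoms, C2, C5, C6, C7 and the oxygen, make up the five-membered ring of `[cH:6]1[cH:5][cH:2]o[cH:7]1`. In the drawn furan, C5-C6 drops to a single bond, while C2-C5 rises to a double bond and C6-C7 rises to a double bond. The oxygen keeps its bonds to C2 and C7 throughout, and every hydrogen stays on its carbon. At B3LYP-D3(BJ)/def2-SVP in the gas phase: electronic energies, counted from the minimum at the reactant end of the path; a bond's progress is the share made of its change in Wiberg bond order between the path's two ends. This step's barrier is 32.3 kcal/mol and its reaction energy +16.3 kcal/mol. The saddle point has C2-C4 at 2.16 Å (bond order 0.36) and C7-C1 at 2.17 Å (bond order 0.36). The 224 steps of its class, computed alike, have a median of 60% for how far the two breaking bonds have come at the saddle point, and eight of ten lie between 59% and 63%; here it is 62% on the mean: this step lies at the upper edge of that span, within a point of its end. Of these steps the half with a reaction energy of +11.2 kcal/mol or under has its saddle points at a median of 60%, the other half at 61%: within a point of each other: in this class the two halves do not part; this step is of the more uphill half. Its class beside two others computed alike, in the order of their median reaction energies; each gives that median and the median of how far the bonds have come at the saddle points: a 1,3-dipolar cycloaddition of an azimine to an alkyne, 417 steps: -50.3 kcal/mol, 30%; a 1,3-dipolar cycloaddition of a nitrile sulfide to a carbonyl group, 66 steps: -23.5 kcal/mol, 32%; this step's class, 224 steps: +11.2 kcal/mol, 60%. On a next step of this step's class allow for 3 points to either side of the class's median: eight of ten or more of its steps lie within that. At the more reliable ωB97M-V/def2-TZVP the median reaction energy for the 1,3-dipolar cycloaddition of a nitrile sulfide to a carbonyl group would be about -36 kcal/mol in place of -23.5 kcal/mol.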